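Let us write the step on the board: `COc1ccccc1[C:5](=[O:9])[CH2:2][SiH3:3]>>COc1ccccc1[C:5]([O:9][SiH3:3])=[CH2:2]`.

The forecaster reasoned that nothing would leave here and nothing from outside would attack. The forecaster pictured Si3 swinging from C2 across to O9 within the one molecule.

Before we follow that thought, let us read what is drawn. A benzene ring carries a methoxy group and, on the neighbouring ring carbon, the carbonyl carbon C5. C5 holds O9 in a double bond and is joined to the methylene carbon C2, and C2 carries the silyl group through Si3. On the right of the arrow Si3 sits on O9, and C2 is a methylene end doubly bound to C5. So Si3-O9 forms and Si3-C2 breaks, while C5-O9 drops to a single bond and C2-C5 rises to a double bond.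

The step drawn here, read from left to right, is a 1,3-shift of a silyl group from carbon to oxygen.

Back to the forecaster at the board. The forecaster reasoned that the new silicon-oxygen bond would be much stronger than the silicon-carbon bond being given up. The forecaster concluded that this exchange should more than pay for trading a carbonyl for a carbon-carbon double bond. At the saddle point silicon should hold its three hydrogens along with partial bonds to both C2 and O9. The forecaster argued that silicon would accept such a hypervalent geometry willingly. That willingness should keep the barrier far below what a carbon analogue would need. The forecaster thought the cyclic arrangement of C5, C2, Si3 and O9 would still cost energy. The plain silyl group should offer no help from electron-withdrawing substituents. Some conjugation of the aryl ketone should be lost on the way, and that loss would add a little. The forecaster concluded that these items would fix the barrier at a single forecast figure.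

What of the shape of the saddle point? The forecaster reasoned that the tight cyclic arrangement would force both partial bonds to be substantially formed and broken. The forecaster concluded that the transition state would be central. The forecaster expected Si3-C2 to be stretched beyond its normal length and Si3-O9 to stay longer than a finished silicon-oxygen bond.

Now we turn to the calculation, and the convention comes first: unless the sentence names something else, read every energy as electronic energy at PBE0-D3(BJ)/def2-TZVP on geometries from B3LYP-D3(BJ)/def2-SVP in the gas phase and every barrier as measured from the minimum at the reactant end of the path.

Does the surrounding medium touch the climb? The barrier, counted from the reactant at its lowest located minimum, moves by 0.3 kcal/mol on the way from the gas phase into the SMD (solvation model based on density) continuum model of acetonitrile, at B3LYP-D3(BJ)/def2-SVP, in electronic energy: the two values count as about the same. The barrier, counted from the reactant at its lowest located minimum, moves by 0.1 kcal/mol on the way from the gas phase into the SMD (solvation model based on density) continuum model of toluene, at B3LYP-D3(BJ)/def2-SVP, in electronic energy: the two values count as about the same.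

Now the height itself, across the levels we have. On the geometries optimised at B3LYP-D3(BJ)/def2-SVP, the saddle point's and those of the minima on both sides, the barrier in electronic energy above the minimum at the reactant end of the path in the gas phase comes to 29.8 kcal/mol at B3LYP-D3(BJ)/def2-SVP, 28.3 kcal/mol at B3LYP/6-31G(d), 28.6 kcal/mol at B3LYP-D3(BJ)/6-31G(d), 26.3 kcal/mol at B3LYP-D3(BJ)/def2-TZVP and 24.6 kcal/mol at PBE0-D3(BJ)/def2-TZVP. The blind forecast of 28.0 kcal/mol for the barrier in electronic energy above the minimum at the reactant end of the path at PBE0-D3(BJ)/def2-TZVP//B3LYP-D3(BJ)/def2-SVP in the gas phase was 3.4 kcal/mol too high.

Taken end to end, the step carries a reaction energy that comes to -5.6 kcal/mol in electronic energy between the minima at the two ends of the path at PBE0-D3(BJ)/def2-TZVP//B3LYP-D3(BJ)/def2-SVP in the gas phase. The path runs in one stage.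

Let us look at the structure at the top of that path, starting on carbon. Silicon begins with Si3-C2 at 1.90 Å at the reactant end of the path. The optimised structure of the saddle point carries Si3-C2 at 2.24 Å at the transition state. The forecast of 2.25 Å for Si3-C2 was 0.01 Å too long, which counts as a hit.

Over on oxygen, the optimised structures have Si3-O9 at 1.68 Å at the product end of the path and Si3-O9 at 1.90 Å at the transition state. The forecast of 1.95 Å for Si3-O9 was 0.05 Å too long, which counts as a hit.

How far have the bonds come? Here bond orders are Wiberg bond orders in the IAO basis and charges are IAO charges, at B3LYP-D3(BJ)/def2-SVP. For the two bonds to silicon the calculation has a bond order of 0.47 for Si3-O9 at the transition state and a bond order of 0.43 for Si3-C2. The carbon skeleton and its oxygen carry a bond order of 1.34 for C2-C5 and a bond order of 1.31 for C5-O9.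

We can also write the charges beside each other on the board. Silicon has 0.63 e on Si3 at the reactant end of the path and 0.75 e on Si3 at the transition state. Oxygen has -0.42 e on O9 at the reactant end of the path and -0.52 e on O9 at the transition state. The methylene carbon has -0.56 e on C2 at the reactant end of the path and -0.51 e on C2 at the transition state.

Now we put the progress of the bonds into figures. Si3-O9 has covered 57% of the way to its product bond order, and Si3-C2 has covered 54% of the way to its product bond order. The two forming and breaking bonds have made 55% of their change in bond order on average. The blind forecast that the transition state would be central holds: the saddle point is central.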